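What sits on the atoms that react in `[H]/N=[C:4](\[O:9]C)[CH3:2].NC[CH:5]=[CH2:3]>>N=[C:4]=[CH2:2].C[O:9][CH:5](CN)[CH3:3]`? In `[H]/N=[C:4](/[CH3:2])[O:9]C` the carbon C4 carries three groups: the imine nitrogen, the methoxy oxygen O9 and the methyl carbon C2. H2 is one of the hydrogens of that methyl group. In `[CH2:3]=[CH:5]CN` the double bond joins C5 to the methylene end C3. C5 also bears the aminomethyl group, and C3 bears only hydrogens.

What must change can be read off the drawn products, `[CH2:2]=[C:4]=N` and `C[O:9][CH:5]([CH3:3])CN`. Two bonds form, C3-H2 and C5-O9. Two break, C2-H2 and C4-O9. C2-C4 rises to a double bond, and C5-C3 drops to a single bond. H2 moves from C2 to C3. O9 moves, with its methyl group, from C4 to C5. At the transition state the reacting atoms form a ring of six atoms: H2, C2, C4, O9, C5 and C3.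

Do four bond changes in one ring have to run in step, and how hard should the whole step be? The forecaster reasoned from the structures alone that moving a hydrogen between two carbons would be easy. It expected that hydrogen to run ahead. The forecaster argued that moving an oxygen between two carbons would be heavy-atom motion that should lag. The forecaster reasoned that H2 arriving at C3 would build positive character on C5. It expected C5 to tolerate that charge better than C3 would. The forecaster reasoned that O9 would then swing over to C5. The forecaster argued that the cumulated product and a methoxy group forced onto an unactivated alkene would make the step strongly uphill. It expected the transition state to resemble products. The forecaster concluded that the barrier would be very high. It expected a late transition state. It also expected a path in two stages, with C3-H2 changing before C5-O9. Each of these claims now needs a number.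

Two conventions come first. Energies are given in electronic energy at B3LYP-D3(BJ)/def2-SVP in the gas phase, unless something else is named, and a barrier is counted from the complex of the two partners. Likewise, the bond orders are of Wiberg's kind, in the IAO basis.

What has to be known to begin with is where the four bonds stand partway up the climb. Take a point on the way up: at 26% of the stretch of the path in which the bonds change the electronic energy at B3LYP-D3(BJ)/def2-SVP in the gas phase is 69.4 kcal/mol above the complex of the two partners, with C3-H2 at 1.33 Å (bond order 0.52), C5-O9 at 2.04 Å (0.23), C2-H2 at 1.63 Å (0.38), C4-O9 at 1.44 Å (0.89).

Next comes the top of the climb. Where on the path does it lie? The transition state comes at 38% of the stretch of the path in which the bonds change. And how high is it? The saddle point carries a barrier in electronic energy above the complex of the two partners at B3LYP-D3(BJ)/def2-SVP in the gas phase that comes to 73.0 kcal/mol. Beside it stands a barrier in electronic energy above the complex of the two partners at ωB97M-V/def2-TZVP//B3LYP-D3(BJ)/def2-SVP in the gas phase that comes to 79.6 kcal/mol. For the height, the blind forecast of 52.0 kcal/mol for the barrier in electronic energy above the complex of the two partners at B3LYP-D3(BJ)/def2-SVP in the gas phase lies 21.0 kcal/mol under the calculated value. The place of the saddle point on the path is the next matter: the blind forecast that the transition state would be late does not hold: judged by how far the bond changes have come, the transition state is central.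

A place on the path is one thing, the state of each bond another. What does the saddle point look like bond by bond? C3-H2 is further along than C5-O9 at the transition state, and at the transition state, C2-H2 is further along than C5-O9.

Do the bonds change together or one after the other? Start with the two bonds to H2. C2-H2 reaches half of its change at 23% of the stretch of the path in which the bonds change, and C3-H2 reaches half of its change at 25% of that stretch. Along the path C2-H2 and C3-H2 change together. Now the two bonds to O9. C5-O9 reaches half of its change at 41% of the stretch of the path in which the bonds change, and C4-O9 reaches half of its change at 64% of that stretch. Along the path C4-O9 lags behind C2-H2. In the sequence of the two forming bonds, the blind forecast that C3-H2 would change before C5-O9 along the path holds: along the path C3-H2 changes before C5-O9. The forecast that the path would run in two stages does not hold: the path has a single stage.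

One thing remains to inspect: how does O9 stand between C4 and C5 on the far side of the saddle point? At 52% of the stretch of the path in which the bonds change the electronic energy at B3LYP-D3(BJ)/def2-SVP in the gas phase is 69.5 kcal/mol above the complex of the two partners, with C3-H2 at 1.12 Å (bond order 0.83), C5-O9 at 1.73 Å (0.66), C2-H2 at 2.00 Å (0.09), C4-O9 at 1.57 Å (0.66). At 52% of that stretch the path is not yet at its end: the energy there lies 55.3 kcal/mol above the minimum at the product end of the path. The calculation finds a 14.2 kcal/mol reaction energy in electronic energy between the minima at the two ends of the path at B3LYP-D3(BJ)/def2-SVP in the gas phase.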